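The bonds to make and to break can be read from the drawn reaction: `C[CH:2]=[C:7]=O.CC(C)[CH:4]=[C:1]=O>>CC(C)[C@@H:4]1[C:7](=O)[C@@H:2](C)[C:1]1=O`. As drawn, from left to right, this step is a [2+2] cycloaddition of two ketenes to a cyclobutane-1,3-dione. Two bonds form, C2-C1 and C7-C4, and none breaks outright. C2-C7 drops to a single bond and C4-C1 drops to a single bond. One molecule is the ketene with a methyl group: C2 carries that methyl group and one hydrogen, and C7 is its central carbon, double-bonded to C2 and to oxygen. The other is the ketene with an isopropyl group: C4 carries that group and one hydrogen, and C1 is its central carbon, double-bonded to C4 and to oxygen. Each new bond joins the end carbon of one ketene to the central carbon of the other. The product is a four-membered ring in the order C4, C7, C2, C1, with a carbonyl oxygen on C7 and on C1. C2 and C4 are new stereocentres, and the drawing gives a defined configuration at each. The level is B3LYP-D3(BJ)/def2-SVP throughout, and the kind of energy is electronic; a solvent model enters by single points alone, on the geometries optimised in the gas phase; the zero of every barrier is the separated molecules. This step's barrier stands at 14.6 kcal/mol in the gas phase and at 11.6 kcal/mol in a conductor-like polarizable continuum model of toluene, and the shift is -3.0 kcal/mol. Among the steps counted for the class, 51 in all, the shifts centre on a median of -2.5 kcal/mol, with eight of ten inside -3.5 kcal/mol to -1.7 kcal/mol; this step is not one of the counted; it lies within that span. When a further step of the class is taken up, to get the barrier in the conductor-like model of toluene, take 2.5 kcal/mol off the one in the gas phase, the margin being 1.0 kcal/mol, the span's greatest distance from the median; no error of a continuum model is in that margin, only the spread of the shift. Worked through for this step, 14.6 kcal/mol less 2.5 kcal/mol equals 12.1 kcal/mol, and the calculation in the conductor-like model of toluene has 11.6 kcal/mol, so that 0.5 kcal/mol lies between the two, inside the margin; with nothing taken off the gap would be 3.0 kcal/mol.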